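`COC(=O)[C:9]1=[C:6](c2ccc(Br)cc2)[C@H:4]2O[C@@H:1]1[CH:5]=[CH:2]2`

A: The ester group sits on C9 and the bromophenyl ring on C6, and C6 and C9 share a drawn double bond. C1 is joined to C9, C4 is joined to C6, and the ring oxygen bridges C1 and C4.

B: And the other side of the bicycle?

A: C2 and C5 share the second drawn double bond. Each carries one hydrogen and a bond to a bridgehead: C2 to C4, C5 to C1. The step as drawn is `COC(=O)[C:9]1=[C:6](c2ccc(Br)cc2)[C@H:4]2O[C@@H:1]1[CH:5]=[CH:2]2>>COC(=O)[c:9]1[c:6](-c2ccc(Br)cc2)[cH:4]o[cH:1]1.[CH:2]#[CH:5]`.

B: Which bonds must go?

A: C4-C2 and C1-C5 break. C2 and C5 leave as the alkyne, while C1, C9, C6, C4 and the oxygen remain as the furan ring. As drawn, from left to right, this step is a retro-Diels-Alder loss of an alkyne from a 7-oxanorbornadiene to a furan.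

B: From the structures alone, what would one expect?

A: The forecaster expected a single stage, one continuous motion with no intermediate. It reasoned, probably mistakenly, that the aryl ring at C6 would stabilise partial radical or cationic character at C4 better than the ester would at C1; the aryl ring can delocalise such character from C1, through the C6-C9 double bond, but not from C4. It concluded that C4-C2 would change before C1-C5. It expected a central transition state, roughly midway along the path.

B: And the height of the climb?

A: The forecaster thought that the forming furan would ease the climb. It also reasoned that breaking two sigma bonds would still cost energy.

B: On what footing do the energies stand?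

A: The level is B3LYP-D3(BJ)/def2-SVP in the gas phase and the energies are given in electronic energy, unless something else is named; a barrier is counted from the minimum at the reactant end of the path. Bond orders are Wiberg bond orders in the IAO basis.

B: Then let us walk the path. What should we watch?

A: The bonds to watch are C4-C2 and C1-C5. 3% into the stretch of the path in which the bonds change, the electronic energy at B3LYP-D3(BJ)/def2-SVP in the gas phase stands at 8.4 kcal/mol above the minimum at the reactant end of the path; C4-C2 is 1.70 Å long (bond order 0.89), C1-C5 is 1.63 Å long (0.92).

B: Where does the transition state lie?

A: The transition state comes at 53% of the stretch of the path in which the bonds change. The blind forecast that the transition state would be central does not hold: judged by how far the bond changes have come, the transition state is late.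

B: How high is it?

A: The calculation finds a barrier of 40.1 kcal/mol in electronic energy above the minimum at the reactant end of the path at B3LYP-D3(BJ)/def2-SVP in the gas phase. Beside it stands a barrier of 42.9 kcal/mol in electronic energy above the minimum at the reactant end of the path at ωB97M-V/def2-TZVP//B3LYP-D3(BJ)/def2-SVP in the gas phase. The blind forecast of 30.0 kcal/mol for the barrier in electronic energy above the minimum at the reactant end of the path at B3LYP-D3(BJ)/def2-SVP in the gas phase lies 10.1 kcal/mol under the calculated value.

B: Do C4-C2 and C1-C5 change together or one after the other?

A: C4-C2 is half changed at 44% of the stretch of the path in which the bonds change. C1-C5 is half changed at 48% of that stretch. The blind forecast that C4-C2 would change before C1-C5 along the path stays open: the calculation does not settle it.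

B: How many stages does the path have?

A: The forecast that the path would run in one stage holds: the path runs in one stage.

B: What do C4-C2 and C1-C5 look like at the close of the stretch?

A: 100% into the stretch of the path in which the bonds change, the electronic energy at B3LYP-D3(BJ)/def2-SVP in the gas phase stands at 24.4 kcal/mol above the minimum at the reactant end of the path; C4-C2 is 2.65 Å long (bond order 0.05), C1-C5 is 2.60 Å long (0.05). At 100% of that stretch the path is not yet at its end: the energy there lies 9.4 kcal/mol above the minimum at the product end of the path. The calculation gives a 15.0 kcal/mol reaction energy in electronic energy between the minima at the two ends of the path at B3LYP-D3(BJ)/def2-SVP in the gas phase.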